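Question: for the rearrangement `Fc1cc(F)cc([C:8]([O:5][CH2:9][CH:1]=[CH2:3])=[CH2:2])c1>>Fc1cc(F)cc([C:8](=[O:5])[CH2:2][CH2:3][CH:1]=[CH2:9])c1`, taken through the boat transition state, say which bonds change, how the path runs from the reactant end to the product end, and how high the barrier is.

The answer starts from the drawn reactant `[CH2:3]=[CH:1][CH2:9][O:5][C:8](=[CH2:2])c1cc(F)cc(F)c1`. C8 carries three things: the difluorophenyl ring, the methylene end C2 by a double bond, and the oxygen O5. O5 is bonded in turn to the methylene carbon C9, C9 to C1, and C1 is doubly bonded to the methylene end C3. The two fluorine atoms sit on the phenyl ring and are not attached to any reacting atom. In the product `[CH2:9]=[CH:1][CH2:3][CH2:2][C:8](=[O:5])c1cc(F)cc(F)c1` the chain is joined up differently. C2-C3 forms, and O5-C9 breaks. C8-O5 rises to a double bond, which gives the ketone, and C9-C1 rises to a double bond, which gives the new vinyl end. C2-C8 drops to a single bond, and C1-C3 drops to a single bond. The reacting atoms C8, C2, C3, C1, C9 and O5 form a ring of six atoms at the transition state, and its shape is the boat.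

What would one expect from the structures alone? The forecaster reasoned that the six atoms would shift their bonds in one pass over one saddle, so that the path should run in one stage. The forecaster argued that the carbon-oxygen bond is the polar part of the motion and that the aryl group on C8 would favour a dissociative saddle, so it expected O5-C9 to change before C2-C3. The forecaster thought that a ketone and a carbon-carbon bond replacing an enol ether should release energy, so that the transition state would be early. For the height, the forecaster reasoned that the aryl group should take something off the barrier of a plain chair path and that the boat should add a larger amount.

Now the path itself. Two conventions come first: by bond order is meant the Wiberg bond order in the IAO basis, by charge the IAO charge, and the level is B3LYP-D3(BJ)/def2-SVP in the gas phase and the energies are given in electronic energy, unless something else is named; a barrier is counted from the minimum at the reactant end of the path. Near the reactant end the things to look at are the gap between the two methylene ends and the ether bond: at 4% of the stretch of the path in which the bonds change the electronic energy at B3LYP-D3(BJ)/def2-SVP in the gas phase is 14.4 kcal/mol above the minimum at the reactant end of the path, with C2-C3 at 2.73 Å (bond order 0.04), O5-C9 at 1.50 Å (0.86). The top of the climb comes next, and there the calculation finds a barrier in electronic energy above the minimum at the reactant end of the path at B3LYP-D3(BJ)/def2-SVP in the gas phase that comes to 27.5 kcal/mol. A second level on the same geometry yields a barrier in electronic energy above the minimum at the reactant end of the path at ωB97M-V/def2-TZVP//B3LYP-D3(BJ)/def2-SVP in the gas phase that comes to 32.8 kcal/mol. As to the height, the blind forecast of 29.0 kcal/mol for the barrier in electronic energy above the minimum at the reactant end of the path at B3LYP-D3(BJ)/def2-SVP in the gas phase lies 1.5 kcal/mol over the calculated value and counts as a hit. Where on the path does this top lie? The transition state lies at 41% of the stretch of the path in which the bonds change. The blind forecast that the transition state would be early does not hold: judged by how far the bond changes have come, the transition state is central.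

Beyond the top the same two distances are the ones to watch, on the way to the ketone: at 74% of the stretch of the path in which the bonds change the electronic energy at B3LYP-D3(BJ)/def2-SVP in the gas phase is 14.9 kcal/mol above the minimum at the reactant end of the path, with C2-C3 at 1.99 Å (bond order 0.73), O5-C9 at 2.25 Å (0.10). How do the two bonds stand to each other? For the ether bond, O5-C9 reaches half of its change at 38% of the stretch of the path in which the bonds change, and for the new bond, C2-C3 reaches half of its change at 56% of that stretch. On the sequence: the blind forecast that O5-C9 would change before C2-C3 along the path has the numbers leaning in its favour: they put O5-C9 ahead, though not by enough on every measure for a firm call. Regarding the number of stages, the forecast that the path would run in one stage holds: the path runs in one stage.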